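Look at what is drawn, class: `O1c2c(O)cccc2[C@]23CCC[C@@H]([C@@H]13)[N:5](CC2)C.C[CH2:9][Br:4]>>C[N@@+:5]1([CH2:9]C)CC[C@]23CCC[C@H]1[C@H]2Oc1c(O)cccc13.[Br-:4]`. N5 in the substrate carries a methyl group and two ring carbons, and it bears no hydrogen. C9 in the bromoethane is a methylene carbon: it carries a methyl group, two hydrogens and Br4. The hydroxyl group on the benzene ring takes no part in the bonds that change.

The drawing shows a halide displacement at carbon by a tertiary amine.

What must change? N5-C9 forms and C9-Br4 breaks. In the product, N5 bears four carbons and a positive formal charge, and Br4 is a bromide anion.

How long are these two bonds at the saddle point? Take the lengths one structure at a time. The bromoethane shows C9-Br4 of length 1.96 Å at the reactant end. The optimised saddle point shows N5-C9 at 1.97 Å and C9-Br4 at 2.54 Å at the saddle point. The cation shows N5-C9 measuring 1.52 Å at the end of the path.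

Now you need a scale for the bonds and for the electrons: GFN2-xTB gave charges and Wiberg bond orders. What bond orders go with the lengths at the transition state? The computation returns an N5-C9 bond order of 0.37 at the saddle and a C9-Br4 bond order of 0.51.

Which partner gives electrons to the other? Here you read it from the two molecules: the substrate has given up charge at the transition state, and the bromoethane has taken up charge at the transition state.

One question remains: how high is the step? For the energy, gas-phase free energy (Grimme's treatment of low modes, at 298 K and 1 atm) is meant, measured from the isolated molecules, unless noted. The source of both geometries and energies is the neural network potential OrbMol v2. For this step you get a barrier that comes to 39.0 kcal/mol. The barrier belongs to a single initial conformer. The potential imitates ωB97M-V in def2-TZVPD.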